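Look at the board and start with what sits where. Here are the two molecules: `c1ccc([C:1]#[N+:6][S-:9])cc1` and `CC(C)[C:7]#[CH:8]`. In the first, C1 carries a phenyl ring and is triply bonded to N6, and S9 stands at the end of the chain with a negative formal charge, next to the positive N6. In the second, C7 carries an isopropyl group and C8 carries a hydrogen, with a triple bond between them. So each molecule has two different ends.

How many ways can those ends pair up? Two. On one path C1-C7 forms and S9-C8 forms; this is the path named substituted carbon at carbon: `c1ccc([C:1]#[N+:6][S-:9])cc1.CC(C)[C:7]#[CH:8]>>CC(C)[c:7]1[c:1](-c2ccccc2)[n:6][s:9][cH:8]1`. On the other path C1-C8 forms and S9-C7 forms; this is the path named substituted carbon at sulfur: `c1ccc([C:1]#[N+:6][S-:9])cc1.CC(C)[C:7]#[CH:8]>>CC(C)[c:7]1[s:9][n:6][c:1](-c2ccccc2)[cH:8]1`. Compare the two products as drawn. In the first, the isopropyl-bearing C7 is bonded to the phenyl-bearing C1. In the second, C7 is bonded to S9, and the hydrogen-bearing C8 stands between C7 and C1.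

What would you expect from the structures alone? The forecaster reasoned that S9 would be the more nucleophilic end of the dipole. It reasoned that S9 would seek the alkyne carbon with the larger acceptor coefficient. The forecaster thought that C7 would be this carbon. C1 would then pair with C8. The forecaster argued that the isopropyl group would sit awkwardly beside the phenyl-bearing carbon on the first path. It expected the long carbon-sulfur bond at C7 to tolerate the branched group. The forecaster expected that the substituted carbon at sulfur path would have the lower barrier, and it guessed a figure for the gap between the two.

Now the energies: the level is ωB97M-V/def2-TZVP//B3LYP-D3(BJ)/def2-SVP in the gas phase, the energies are given in electronic energy and a barrier is counted from the separated molecules, unless something else is named. The blind forecast that the substituted carbon at sulfur path would have the lower barrier holds: the barrier in electronic energy above the separated molecules at ωB97M-V/def2-TZVP//B3LYP-D3(BJ)/def2-SVP in the gas phase on the substituted carbon at carbon path, 12.5 kcal/mol, is higher than that on the substituted carbon at sulfur path, 11.2 kcal/mol. As for the size of the gap, the blind forecast of 2.0 kcal/mol for the gap by which the substituted carbon at sulfur path would lie below the other, both barriers taken in electronic energy above the separated molecules at ωB97M-V/def2-TZVP//B3LYP-D3(BJ)/def2-SVP in the gas phase, came out 0.7 kcal/mol too large, which counts as a hit. Setting the paths side by side, the substituted carbon at sulfur path is favoured over the substituted carbon at carbon path, of the paths computed, and the barrier in electronic energy above the separated molecules at ωB97M-V/def2-TZVP//B3LYP-D3(BJ)/def2-SVP in the gas phase of the substituted carbon at sulfur path lies 1.3 kcal/mol below that of the substituted carbon at carbon path.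

Now walk each path up to its transition state. The bond orders are of Wiberg's kind, in the IAO basis, at B3LYP-D3(BJ)/def2-SVP. How far have the new bonds come there? The transition state is early in both paths. C1-C7 stands at 19% of its change in bond order at the transition state of the substituted carbon at carbon path, and S9-C8 stands at 21% of its change in bond order. S9-C8 and C1-C7 are about equally far along at the transition state of the substituted carbon at carbon path. Turning to the other path, C1-C8 stands at 20% of its change in bond order at the transition state of the substituted carbon at sulfur path, and S9-C7 stands at 17% of its change in bond order. Now compare the two transition states directly: the two paths are about the same in the mean share of their change in bond order that the two forming bonds have made and the synchronicity, all at the transition state.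

And the products at the end of each path? The reaction energy in electronic energy between the separate, relaxed molecules of the two sides at ωB97M-V/def2-TZVP//B3LYP-D3(BJ)/def2-SVP in the gas phase on the substituted carbon at sulfur path, -85.9 kcal/mol, is lower than that on the substituted carbon at carbon path, -83.8 kcal/mol. One last look at the two barriers: the barrier in electronic energy above the separated molecules at B3LYP-D3(BJ)/def2-SVP in the gas phase on the substituted carbon at sulfur path, 6.8 kcal/mol, is lower than that on the substituted carbon at carbon path, 8.8 kcal/mol.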